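How far off was a forecast made from the drawn structures alone for this acetyl move, and in which direction?

Let us begin with what the forecaster could see, and what it could not. It had the two structures, the list of bonds that change, the method, the medium and the question being asked. It had no number from the calculation: no energy, no distance, no bond order. Here is the step, with the reacting atoms labelled: `C[C:6](=O)[O:1]/[C:8](C)=[C:7](/F)[C:4](C(F)(F)F)=[O:3]>>C[C:6](=O)[O:3]/[C:4](C(F)(F)F)=[C:7](/F)[C:8](C)=[O:1]`.

The step drawn here, read from left to right, is a 1,5-shift of an acyl group between the two oxygens of an enol ester of a 1,3-dicarbonyl compound.

Take the structures atom by atom, the way the forecaster could. On the left, the acetyl carbon C6 is bonded to O1, and O1 is bonded to C8. C8 carries a methyl group and a double bond to C7. C7 carries a fluorine and is joined to C4, and C4 carries the trifluoromethyl group and a double bond to O3. On the right, C6 is bonded to O3. Setting the two sides against each other gives the changes. O3-C6 forms and O1-C6 breaks. C4-C7 rises to a double bond, C8-O1 rises to a double bond, O3-C4 drops to a single bond and C7-C8 drops to a single bond.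

Now to the reasoning built on that. The forecaster pictured O3 attacking C6 as the bond from C6 to O1 loosened. The forecaster thought the trifluoromethyl group on C4 would make O3 a poorer nucleophile. It reasoned that this should raise the barrier for forming the new bond. The forecaster argued that the same group would make the ester oxygen a better leaving group on the product side. It concluded that the two sides should lie close in energy. The forecaster expected a central transition state from that balance. It expected both carbon-oxygen distances to be long and partial, with the breaking one marginally longer than the forming one. The forecaster argued that the lack of any catalyst should weigh on the barrier as well. It guessed a value for that barrier and a length for each of the two bonds.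

Now the calculation, one item at a time. Energies are given in electronic energy at ωB97M-V/def2-TZVP//B3LYP-D3(BJ)/def2-SVP in the gas phase, unless something else is named, and a barrier is counted from the reactant at its lowest located minimum. For the step as a whole, the calculation arrives at a reaction energy of -0.2 kcal/mol in electronic energy between the separate, relaxed molecules of the two sides at ωB97M-V/def2-TZVP//B3LYP-D3(BJ)/def2-SVP in the gas phase. For the climb, the computed value is a barrier of 18.3 kcal/mol in electronic energy above the reactant at its lowest located minimum at ωB97M-V/def2-TZVP//B3LYP-D3(BJ)/def2-SVP in the gas phase. The blind forecast of 36.0 kcal/mol for the barrier in electronic energy above the reactant at its lowest located minimum at ωB97M-V/def2-TZVP//B3LYP-D3(BJ)/def2-SVP in the gas phase lies 17.7 kcal/mol over the calculated value.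

Is there a stopping place on the way? The path runs in one stage.

Next come the two bonds at the acetyl carbon. The path begins with O1-C6 at 1.39 Å at the reactant end of the path and ends with O3-C6 at 1.40 Å at the product end of the path. The forming bond appears as O3-C6 at 1.81 Å at the transition state. The forecast of 1.92 Å for O3-C6 is 0.11 Å longer than the calculated value and counts as a hit. The breaking bond appears as O1-C6 at 1.81 Å. The forecast of 1.98 Å for O1-C6 is 0.17 Å longer than the calculated value. O3-C6 at the transition state, 1.81 Å, and O1-C6, 1.81 Å, are about the same.

Lengths are one measure of a bond, and bond orders are another. The charges are IAO charges and the bond orders are of Wiberg's kind, in the IAO basis, at B3LYP-D3(BJ)/def2-SVP. At the acetyl carbon the two bonds carry a bond order of 0.41 for O3-C6 at the transition state and a bond order of 0.41 for O1-C6. Along the carbon chain the calculation has a bond order of 1.37 for C4-C7 and a bond order of 1.26 for C7-C8. The remaining two bonds to oxygen stand with a bond order of 1.44 for C8-O1 and a bond order of 1.41 for O3-C4.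

The charges come in pairs, one atom at a time. The acetyl carbon appears as C6 with a charge of 0.54 e at the reactant end of the path and C6 with a charge of 0.55 e at the transition state. The oxygen that gives up the acetyl group appears as O1 with a charge of -0.33 e at the reactant end of the path and O1 with a charge of -0.39 e at the transition state. The oxygen that takes it up appears as O3 with a charge of -0.38 e at the reactant end of the path and O3 with a charge of -0.39 e at the transition state.

How far have the bonds come? O3-C6 stands at 43% of its change in bond order, and O1-C6 stands at 57% of its change in bond order. The two forming and breaking bonds have made 50% of their change in bond order on average, with a synchronicity of 0.85 at the transition state. As to the look of the transition state, the blind forecast that the transition state would be central holds: this is a central transition state.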